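A: Take the groups in `C[S:4][O:3][C@@H:6](c1ccccc1F)[C:9]#[CH:1]>>C[S@:4]([CH:1]=[C:9]=[CH:6]c1ccccc1F)=[O:3]`: S4 carries a methyl group and is bonded to O3, while C6 carries a hydrogen, a fluorophenyl ring with its fluorine ortho, and the alkyne through C9. C1 is the terminal alkyne carbon.

B: Which bonds change?

A: C1-S4 forms and C6-O3 breaks. As drawn, C9-C6 and O3-S4 each rise to a double bond, and C1-C9 drops from a triple to a double bond. S4, O3, C6, C9 and C1 form a ring of five atoms at the transition state.

A: The step drawn here, read from left to right, is a [2,3]-sigmatropic rearrangement of a propargylic sulfenate to an allenyl sulfoxide.

B: What would a forecaster say from the structures alone?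

A: The forecaster reasoned that a closed electron flow would need no charge separation. It expected a fairly easy step. The aryl ring on C6 should help through conjugation. The forecaster judged that bending C1 and C9 toward sulfur would be the main cost. The forecaster argued that the sulfur-oxygen double bond of the sulfoxide would outweigh the less favourable allene. It expected conjugation of the allene with the ring to recover some of that cost. It concluded that the step would be clearly exothermic.

B: How high is the barrier, then?

A: The setting, unless another is named: electronic energy, ωB97M-V/def2-TZVP//B3LYP-D3(BJ)/def2-SVP, the gas phase, with a barrier measured from the reactant at its lowest located minimum. The calculation gives a 22.2 kcal/mol barrier above the reactant at its lowest located minimum, in electronic energy at ωB97M-V/def2-TZVP//B3LYP-D3(BJ)/def2-SVP in the gas phase. On the climb, the blind forecast of 20.0 kcal/mol for the barrier in electronic energy above the reactant at its lowest located minimum at ωB97M-V/def2-TZVP//B3LYP-D3(BJ)/def2-SVP in the gas phase proved 2.2 kcal/mol too low.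

B: And with zero-point energy?

A: That kind of energy brings a 21.0 kcal/mol barrier above the reactant at its lowest located minimum, in electronic energy with zero-point energy at ωB97M-V/def2-TZVP//B3LYP-D3(BJ)/def2-SVP in the gas phase.

B: Enthalpy?

A: The enthalpy of activation is the enthalpy difference between the saddle point and the reactant. Here the saddle point stands at a 20.6 kcal/mol barrier above the reactant at its lowest located minimum, in enthalpy at ωB97M-V/def2-TZVP//B3LYP-D3(BJ)/def2-SVP in the gas phase.

B: Free energy next, with its choices of low modes and standard state.

A: The harmonic treatment has a 23.0 kcal/mol barrier above the reactant at its lowest located minimum, in free energy (harmonic, 1 atm) at ωB97M-V/def2-TZVP//B3LYP-D3(BJ)/def2-SVP in the gas phase, and its other standard state has a 23.0 kcal/mol barrier above the reactant at its lowest located minimum, in free energy (harmonic, 1 M) at ωB97M-V/def2-TZVP//B3LYP-D3(BJ)/def2-SVP in the gas phase. The low-mode treatment brings a 22.0 kcal/mol barrier above the reactant at its lowest located minimum, in free energy (low modes after Grimme, 1 atm) at ωB97M-V/def2-TZVP//B3LYP-D3(BJ)/def2-SVP in the gas phase.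

B: Same geometries, other levels?

A: With the saddle point and the minima on both sides kept as optimised at B3LYP-D3(BJ)/def2-SVP, the barrier in electronic energy above the reactant at its lowest located minimum in the gas phase comes to 16.8 kcal/mol at B3LYP-D3(BJ)/def2-SVP, 25.8 kcal/mol at M06-2X/6-31G(d), 15.5 kcal/mol at PBE0-D3(BJ)/def2-TZVP, 24.2 kcal/mol at ωB97X-D/6-311+G(d,p) and 22.2 kcal/mol at ωB97M-V/def2-TZVP. From B3LYP-D3(BJ)/def2-SVP to M06-2X/6-31G(d)//B3LYP-D3(BJ)/def2-SVP the barrier, counted from the reactant at its lowest located minimum, rises by 9.0 kcal/mol; both barriers are in electronic energy in the gas phase.

B: And the continuum solvents?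

A: The barrier, counted from the reactant at its lowest located minimum, moves by 0.4 kcal/mol on the way from the gas phase into the SMD (solvation model based on density) continuum model of acetonitrile, at B3LYP-D3(BJ)/def2-SVP, in electronic energy: the two values count as about the same. Next, the barrier, counted from the reactant at its lowest located minimum, moves by 0.4 kcal/mol on the way from the gas phase into the SMD (solvation model based on density) continuum model of toluene, at B3LYP-D3(BJ)/def2-SVP, in electronic energy: the two values count as about the same.

B: Where does the step lead?

A: The step has a reaction energy that comes to -7.6 kcal/mol between the minima at the two ends of the path, in electronic energy at ωB97M-V/def2-TZVP//B3LYP-D3(BJ)/def2-SVP in the gas phase. The calculation adds a reaction energy that comes to -6.9 kcal/mol between the reactant and the product, each at its lowest located minimum, in electronic energy at ωB97M-V/def2-TZVP//B3LYP-D3(BJ)/def2-SVP in the gas phase. The blind forecast of -14.0 kcal/mol for the reaction energy in electronic energy between the reactant and the product, each at its lowest located minimum at ωB97M-V/def2-TZVP//B3LYP-D3(BJ)/def2-SVP in the gas phase proved 7.1 kcal/mol too low.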